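`C/[C:2](C1OCCO1)=[S+:3]\[O-:6].FC(F)(F)[C:1]#[CH:9]>>C[C@@:2]1(C2OCCO2)[S:3][O:6][CH:9]=[C:1]1C(F)(F)F`

`C/[C:2](C1OCCO1)=[S+:3]\[O-:6].N#CC[C:1]#[CH:9]>>C[C@:2]1(C2OCCO2)[S:3][O:6][CH:9]=[C:1]1CC#N`

As drawn, from left to right, either reaction is a 1,3-dipolar cycloaddition of a sulfine (a thiocarbonyl oxide) to an alkyne.

Both reactions start from the same sulfine and build the same kind of ring. In the sulfine, C2 carries a methyl group and a five-membered ring of three carbons and two oxygens, and it is double-bonded to S3. S3 bears a formal positive charge and is joined to O6, which bears a formal negative charge. The partner in the trifluoromethyl member and in the cyanomethyl member is a terminal alkyne, with C1 triple-bonded to C9 and a hydrogen on C9. Two bonds form in each reaction: C2-C1 and O6-C9. No bond is drawn as breaking. C2-S3 drops to a single bond, and C1-C9, a triple bond in the alkyne, is a double bond in the product. The one group that differs sits on C1, an atom that gains a bond. C1 carries a trifluoromethyl group in the trifluoromethyl member. In the cyanomethyl member it carries a cyanomethyl group, whose methylene carbon stands between C1 and the cyano group. Each product is a neutral five-membered ring of C2, S3, O6, C9 and C1, with the formal charges gone. In that ring, C2 holds the methyl group, the oxygen-bearing ring, S3 and C1, while C9 holds O6 and its hydrogen.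

Electronic energy and the gas phase apply to every barrier here; two barriers that lie 1.0 kcal/mol or less apart count as too close to call; both members' barriers are counted from the separated molecules; one set of geometries, from B3LYP-D3(BJ)/def2-SVP, serves both levels. At M06-2X/def2-TZVP one finds a barrier of 20.6 kcal/mol for the trifluoromethyl member and of 25.0 kcal/mol for the cyanomethyl member; the gap is 4.4 kcal/mol, and the lower barrier is the trifluoromethyl member's. At ωB97M-V/def2-TZVP the barrier is 19.8 kcal/mol for the trifluoromethyl member and 24.4 kcal/mol for the cyanomethyl member: the trifluoromethyl member has the lower barrier, by 4.6 kcal/mol. From M06-2X/def2-TZVP to ωB97M-V/def2-TZVP the trifluoromethyl member's barrier moves by -0.8 kcal/mol and the cyanomethyl member's by -0.6 kcal/mol; the cyanomethyl member's barrier less the trifluoromethyl member's makes a gap of +4.4 kcal/mol before the change and of +4.6 kcal/mol after, a move of 0.2 kcal/mol. Among 566 counted pairs that 461 reactions of the class form, the median size of a barrier's move is 0.6 kcal/mol, that of a gap's move 0.2 kcal/mol; 0.5 kcal/mol or less is the move of eight gaps in ten; 259 of the pairs have a gap that is called at M06-2X/def2-TZVP: at ωB97M-V/def2-TZVP the order is kept in 251 of these, turned round in none and too close to call in 8; this pair is one of those counted. For a further pair of this class, the gap at M06-2X/def2-TZVP carries over to ωB97M-V/def2-TZVP as it is, within 0.5 kcal/mol in eight cases of ten; the barriers themselves move at least twice as far: 0.6 kcal/mol in the median against 0.2 kcal/mol; the 0.5 kcal/mol comes from the spread of the gaps' moves and says nothing of the error of either level. This pair's gap moves by 0.2 kcal/mol, within the allowance of 0.5 kcal/mol; the trifluoromethyl member has the lower barrier at M06-2X/def2-TZVP and at ωB97M-V/def2-TZVP alike: the order holds.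

How often such an estimate holds was counted on some computed cases of the class; for further cases it may hold less often.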